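`CO[c:5]1[cH:3][cH:2]o[cH:8]1.C[CH:6]=[O:1]>>CO[C:5]1=[CH:3][C@H:2]2O[C@@H:8]1[C@@H:6](C)[O:1]2`

`CO[c:5]1[cH:3][cH:2]o[cH:8]1.COC[CH:6]=[O:1]>>COC[C@@H:6]1[C@H:8]2O[C@H:2]([CH:3]=[C:5]2OC)[O:1]1`

One class holds both reactions shown: taken from left to right as drawn, either one is a hetero-Diels-Alder reaction of a diene with a heterodienophile.

The furan `CO[c:5]1[cH:3][cH:2]o[cH:8]1` stands on the left-hand side of both reactions, with a methoxy group on C5 and the ring oxygen between C2 and C8. Its partner is an aldehyde: `C[CH:6]=[O:1]` in the methyl member, `COC[CH:6]=[O:1]` in the methoxymethyl member. The right-hand side is one molecule, `CO[C:5]1=[CH:3][C@H:2]2O[C@@H:8]1[C@@H:6](C)[O:1]2` in the methyl member and `COC[C@@H:6]1[C@H:8]2O[C@H:2]([CH:3]=[C:5]2OC)[O:1]1` in the methoxymethyl member. The two new bonds are the same in both reactions: C8-C6 joins the furan carbon C8 to the aldehyde carbon, and C2-O1 joins the furan carbon C2 to the aldehyde oxygen. These close a six-membered ring of C2, C3, C5, C8, C6 and O1, and the former furan oxygen bridges C2 and C8. No bond breaks outright. C6-O1 drops to a single bond, as do C8-C5 and C3-C2, and C5-C3 rises to a double bond. The one group that is changed is the substituent on C6: methyl in the methyl member, methoxymethyl in the methoxymethyl member. On both sides it stands directly on C6, an atom whose bonds change; on the right-hand side C6 is bonded to C8 and O1.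

What is compared throughout is the electronic reaction energy in the gas phase; a difference of 1.0 kcal/mol or less is too close to call; above that, the lower reaction energy is the more negative or less positive one; right-hand side less left-hand side, taken between the separate, relaxed molecules of the two sides: that is either member's reaction energy; the four numbers rest on the structures optimised at B3LYP-D3(BJ)/def2-SVP.

For the reaction energy at B3LYP-D3(BJ)/def2-SVP the calculation returns 0.6 kcal/mol for the methyl member and -2.4 kcal/mol for the methoxymethyl member: the methoxymethyl member is lower in reaction energy by 3.0 kcal/mol.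

The methyl member has a reaction energy of 4.7 kcal/mol at B3LYP-D3(BJ)/def2-TZVP, the methoxymethyl member one of 2.0 kcal/mol: the methoxymethyl member is lower in reaction energy by 2.7 kcal/mol.

Subtracting the methyl member's reaction energy from the methoxymethyl member's gives the energy of a formal exchange: the methoxymethyl member's reaction forwards, the methyl member's backwards.

The step from B3LYP-D3(BJ)/def2-SVP to B3LYP-D3(BJ)/def2-TZVP changes the reaction energy of the methyl member by +4.1 kcal/mol and that of the methoxymethyl member by +4.4 kcal/mol; the difference reads -3.0 kcal/mol at B3LYP-D3(BJ)/def2-SVP and -2.7 kcal/mol at B3LYP-D3(BJ)/def2-TZVP and so changes by 0.3 kcal/mol.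

For this class the count runs over 527 pairs, which draw on 530 reactions: a pair's difference changes by a median of 0.4 kcal/mol, against 6.7 kcal/mol for a reaction energy alone, both as sizes; in eight pairs out of ten the change is 1.0 kcal/mol or less; ranking is possible at B3LYP-D3(BJ)/def2-SVP for 381 pairs: at B3LYP-D3(BJ)/def2-TZVP the ranking comes out the same in 360, opposite in 2, too close to call in 19; this pair was itself counted.

Given a further pair from this class, the difference at B3LYP-D3(BJ)/def2-TZVP can be put equal to the one at B3LYP-D3(BJ)/def2-SVP, a rule that is off by 1.0 kcal/mol or less eight times out of ten; the lower member stays the lower in 360 of 381 pairs that can be ranked; single reaction energies are shifted at least twice as much, 6.7 kcal/mol against 0.4 kcal/mol in the median; whether either level is right in itself, these counts do not say.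

In this pair the difference changes by 0.3 kcal/mol, within the rule's 1.0 kcal/mol; the ranking is the same both times: the methoxymethyl member lies lower at B3LYP-D3(BJ)/def2-SVP and at B3LYP-D3(BJ)/def2-TZVP.

How often such an estimate holds was counted on some computed cases of the class; for further cases it may hold less often.

B3LYP-D3(BJ)/def2-TZVP puts the reaction energies too high: on the same geometries ωB97M-V/def2-TZVP gives -3.8 kcal/mol for the methyl member and -7.0 kcal/mol for the methoxymethyl member. In electronic energy each step is therefore downhill, not uphill.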